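`Clc1cc2c([n+]([O-:2])[c:3]([c:6](C#N)[n+]2[O-])[NH:8][C:4]([CH2:1]CCCl)=[O:7])cc1`

Around C4-N8 sit the groups that matter: on C4 the carbonyl oxygen O7 and the chain starting at C1, which ends in a chlorine; on N8 the hydrogen H8 and the ring carbon C3. C3 belongs to a ring of carbon and nitrogen atoms in which each ring nitrogen carries an oxygen, O2 being the one on the nitrogen bonded to C3. The other neighbouring ring carbon, C6, holds a cyano group, and a fused benzene ring holds a chlorine. Here is the molecule: `Clc1cc2c([n+]([O-:2])[c:3]([c:6](C#N)[n+]2[O-])[NH:8][C:4]([CH2:1]CCCl)=[O:7])cc1`

Keep your eye on C4-N8, the bond the whole motion turns on. No bond forms or breaks: this is a turn about the bond from carbon to nitrogen in an N-aryl amide. Everything quoted further down has one origin. Behind both energies and geometries stands OrbMol v2, which is a neural network potential.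

The forecaster, with the drawing and the motion in hand, read the start as the usual secondary amide arrangement, with O7 on the side of C3 and H8 opposite it, and called it a deep minimum, as H8 could also reach O2 in a strong gas-phase hydrogen bond. The ring, drained of electron density by its oxide oxygens, cyano group and chlorine, seemed to compete for the nitrogen lone pair, and that weakened amide resonance and put the barrier below that of an ordinary anilide. At the saddle point the forecaster pictured the acyl plane standing roughly perpendicular, with N8 still conjugated to the ring and H8 keeping much of its contact with O2, which took the barrier down further. The end looked uphill: the chain at C1 would sit on the ring side near C6, and O7 would come near O2 if H8 stayed in place, forcing the ring to twist or the hydrogen bond to weaken, with repulsion between the oxygens on top. The axis was pictured as short but longish for an amide at the start, thanks to the pulling ring, and as stretching at the transition state once resonance was lost.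

Now the calculation, energies first. Gas-phase electronic energy is meant, counted from the starting form. The calculation gives a 7.5 kcal/mol barrier. The path started from a single initial conformer. The guess for the barrier, 14.0 kcal/mol, was 6.5 kcal/mol too high. The end lies 3.7 kcal/mol above the start. The guess for end minus start, 7.0 kcal/mol, turned out 3.3 kcal/mol too high. Add to that a return barrier of 3.8 kcal/mol.

Next the geometry, taken step by step. At the start C3 stands on the side of O7, and at the end H8 does. The torsion angle O7-C4-N8-H8 moves from about -150° through 55° in the transition structure to about 10°. The torsion angle O7-C4-N8-C3 goes from about -5° through -86° in the transition structure to about -160°. At the transition state C4-N8 is 1.48 Å; it is 1.40 Å at the start and 1.40 Å at the end. The forecast of 1.45 Å for the axis at the saddle point turned out 0.03 Å too short. C4-C1 measures 1.50 Å in the transition structure, against 1.51 Å at the start and 1.51 Å at the end. At the start the sum of the three bond angles at N8 is 350°, at the saddle point about 350°, at the end 358°. Just one of the two paths over the top was calculated. Then the atoms beyond the axis go into my notes. The distance H8···O2 is 2.1 Å at the start, 3.6 Å in the transition structure and 3.4 Å at the end. The guess that H8 would keep much of its contact with O2 at the saddle point did not hold on this path. A turn about C3-N8 comes with the motion: the tilt about C3-N8, counted from flat, is about 55° at the start, about 20° at the saddle and about 40° at the end. The potential approximates ωB97M-V in def2-TZVPD.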